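In `[CH2:5]=[N:9]c1cccc(C(F)(F)F)c1` a 3-(trifluoromethyl)phenyl ring sits directly on N9, and C5 is the methylene end next to it. In `[CH2:5]=[N:9]c1cc(F)cc(F)c1` a 3,5-difluorophenyl ring stands in the same place. Each group on the ring stands meta to the carbon that bears N9. The partner is `[BH3-:3][NH3+:2]`, with B3 joined to N2. The reaction as drawn, `[BH3-:3][NH3+:2].FC(F)(F)c1cccc([N:9]=[CH2:5])c1>>[BH2:3][NH2:2].FC(F)(F)c1cccc([NH:9][CH3:5])c1`, moves H3 from B3 to C5 and H2 from N2 to N9. H2-N9 and H3-C5 form; H2-N2 and B3-H3 break. The one change lies on the ring attached to N9, an atom that gains a bond.

What should such a ring do to the barrier? From the structures one would expect it to act only through its electronic pull on the imine. The forecaster reasoned that an electron-withdrawing ring should make C5 more electrophilic and help the transfer of H3. It reasoned that the same ring should make N9 a poorer acceptor of H2. The forecaster expected these two effects to cancel largely. The forecaster thought that two meta fluorines would pull about as hard as one meta trifluoromethyl group. The forecaster concluded that the two barriers should be effectively the same, with a residual gap that should leave the 3,5-difluorophenyl member slightly lower if anything.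

The level is ωB97M-V/def2-TZVP//B3LYP-D3(BJ)/def2-SVP in the gas phase and the energies are given in electronic energy, unless something else is named; a barrier is counted from the separated molecules. The blind forecast that the two barriers would come out about the same does not hold: the barrier in electronic energy above the separated molecules at ωB97M-V/def2-TZVP//B3LYP-D3(BJ)/def2-SVP in the gas phase for the 3-(trifluoromethyl)phenyl member, 8.7 kcal/mol, is higher than that for the 3,5-difluorophenyl member, 7.2 kcal/mol. Concerning the size of the gap, the blind forecast of 0.5 kcal/mol for the gap between the two barriers in electronic energy above the separated molecules at ωB97M-V/def2-TZVP//B3LYP-D3(BJ)/def2-SVP in the gas phase came out 1.0 kcal/mol too small. Set side by side, the barrier in electronic energy above the separated molecules at ωB97M-V/def2-TZVP//B3LYP-D3(BJ)/def2-SVP in the gas phase of the 3-(trifluoromethyl)phenyl member lies 1.5 kcal/mol above that of the 3,5-difluorophenyl member.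

What do the two saddle points look like? By bond order is meant the Wiberg bond order in the IAO basis, at B3LYP-D3(BJ)/def2-SVP. The ring stands on N9, and H2-N9 is the bond that forms there. The 3-(trifluoromethyl)phenyl member comes with 1.47 Å for H2-N9 and 1.45 Å for H3-C5 and 1.15 Å for H2-N2 and 1.37 Å for B3-H3 at the transition state of the 3-(trifluoromethyl)phenyl member. The 3,5-difluorophenyl member comes with 1.49 Å for H2-N9 and 1.40 Å for H3-C5 and 1.15 Å for H2-N2 and 1.38 Å for B3-H3 at the transition state of the 3,5-difluorophenyl member. The two members are about the same in the H2-N9 distance, the H2-N2 distance, the B3-H3 distance, the share of its change in bond order that H2-N9 has made, the share of its change in bond order that H3-C5 has made, the share of its change in bond order that H2-N2 has made and the share of its change in bond order that B3-H3 has made, all at the transition state.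

C5 stands next to N9, and H3-C5 is the bond that forms on it. For this bond, H3-C5 at the transition state of the 3,5-difluorophenyl member, 1.40 Å, is shorter than that bond at the transition state of the 3-(trifluoromethyl)phenyl member, 1.45 Å.

How far has each bond come within one member? At the transition state of the 3-(trifluoromethyl)phenyl member, H3-C5 is further along than H2-N9, and at the transition state of the 3-(trifluoromethyl)phenyl member, B3-H3 and H3-C5 are about equally far along. At the transition state of the 3-(trifluoromethyl)phenyl member, H2-N2 and H2-N9 are about equally far along. Turning to the other ring, H3-C5 is further along than H2-N9 at the transition state of the 3,5-difluorophenyl member, and B3-H3 and H3-C5 are about equally far along at the transition state of the 3,5-difluorophenyl member. At the transition state of the 3,5-difluorophenyl member, H2-N2 and H2-N9 are about equally far along.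

Where does the saddle point lie on the path? The transition state is early in both members.

Where does each reaction end? The reaction energy in electronic energy between the separate, relaxed molecules of the two sides at ωB97M-V/def2-TZVP//B3LYP-D3(BJ)/def2-SVP in the gas phase for the 3,5-difluorophenyl member, -36.4 kcal/mol, and that for the 3-(trifluoromethyl)phenyl member, -35.7 kcal/mol, are about the same.

Now the level used for the geometries. The barrier in electronic energy above the separated molecules at B3LYP-D3(BJ)/def2-SVP in the gas phase for the 3,5-difluorophenyl member, -0.5 kcal/mol, and that for the 3-(trifluoromethyl)phenyl member, 0.2 kcal/mol, are about the same.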